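`CC[C:2]#[N+:3][O-:9].C[C:5](C(F)(F)F)=[O:7]`

Let us draw on the board the ring in which the bonds change, five atoms: C2, N3, O9, C5 and O7, taken from the reaction `CC[C:2]#[N+:3][O-:9].C[C:5](C(F)(F)F)=[O:7]>>CC[C:2]1=[N:3][O:9][C@@:5](C)(C(F)(F)F)[O:7]1`. We read the left side slowly. In the first molecule, C2 carries an ethyl group and is drawn with a triple bond to N3. N3 bears the positive charge, and the O9 on it bears the negative one. In the second molecule, C5 carries a methyl group and a trifluoromethyl group, and it has a double bond to O7.

Now the right side. Two bonds form: C2-O7 closes one edge of the ring and O9-C5 closes the opposite edge. O7-C5 drops to a single bond, and C2-N3, drawn triple on the left, is drawn double on the right. Both formal charges are gone from the drawing, and C5 has become a stereocentre carrying two ring oxygens.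

The step drawn here, read from left to right, is a 1,3-dipolar cycloaddition of a nitrile oxide to a carbonyl group.

Several questions stand open on the board. How high is the saddle point between these two ends? Does that one number stay put when we change the method behind the energy? Does it move when a continuum surrounds the molecules? And where does the step end?

We need a convention before we write any energy: unless something else is named, an energy here is an electronic energy at ωB97M-V/def2-TZVP on geometries from B3LYP-D3(BJ)/def2-SVP in the gas phase and a barrier is counted from the separated molecules. For the saddle point of this step, the calculation finds a barrier of 5.7 kcal/mol at ωB97M-V/def2-TZVP//B3LYP-D3(BJ)/def2-SVP in the gas phase, in electronic energy, above the separated molecules.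

Next we leave the structures as they are and change the method alone. On the geometries optimised at B3LYP-D3(BJ)/def2-SVP, the saddle point's and those of the minima on both sides, the barrier in electronic energy above the separated molecules in the gas phase comes to 3.8 kcal/mol at B3LYP-D3(BJ)/def2-SVP, 8.8 kcal/mol at B3LYP/6-31G(d), 7.3 kcal/mol at PBE0-D3(BJ)/def2-TZVP and 5.7 kcal/mol at ωB97M-V/def2-TZVP.

We take the level of the geometries as our yardstick and write each difference beside it. With B3LYP-D3(BJ)/def2-SVP as the reference, B3LYP/6-31G(d)//B3LYP-D3(BJ)/def2-SVP gives a barrier, counted from the separated molecules, that is 5.0 kcal/mol higher, in electronic energy in the gas phase. Next on the board, with B3LYP-D3(BJ)/def2-SVP as the reference, PBE0-D3(BJ)/def2-TZVP//B3LYP-D3(BJ)/def2-SVP gives a barrier, counted from the separated molecules, that is 3.5 kcal/mol higher, in electronic energy in the gas phase.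

What happens to the barrier once a continuum surrounds the molecules? We begin with one solvent and one model: going from the gas phase to a conductor-like polarizable continuum model of acetonitrile at B3LYP-D3(BJ)/def2-SVP, in electronic energy, raises the barrier, counted from the separated molecules, by 3.0 kcal/mol. Staying with that solvent, we change the model: going from the gas phase to the SMD (solvation model based on density) continuum model of acetonitrile at B3LYP-D3(BJ)/def2-SVP, in electronic energy, raises the barrier, counted from the separated molecules, by 2.8 kcal/mol.

We turn to the other solvent. Going from the gas phase to a conductor-like polarizable continuum model of toluene at B3LYP-D3(BJ)/def2-SVP, in electronic energy, raises the barrier, counted from the separated molecules, by 1.6 kcal/mol. Its second model completes the column: going from the gas phase to the SMD (solvation model based on density) continuum model of toluene at B3LYP-D3(BJ)/def2-SVP, in electronic energy, raises the barrier, counted from the separated molecules, by 2.3 kcal/mol.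

Where does the step lead, then, once the ring is closed?

The step shows a -27.4 kcal/mol reaction energy at B3LYP-D3(BJ)/def2-SVP in the gas phase, in electronic energy, between the minima at the two ends of the path.

It carries a -36.7 kcal/mol reaction energy at ωB97M-V/def2-TZVP//B3LYP-D3(BJ)/def2-SVP in the gas phase, in electronic energy, between the minima at the two ends of the path.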